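Student: In `C[O:1][C@H:3](N)[C:9](C)(O)[OH:5]>>C[O:1][C@@:9](C)(O)[C@H:3](N)[OH:5]`, what does it take to make C9-O1 and C3-O5 and to break C9-O5 and C3-O1, and how high is the barrier of that step?

Tutor: The bonds that change in this step: two carbon-oxygen bonds form and two carbon-oxygen bonds break; the members of its class, steps that start from one molecule, drawn from two public data sets and recomputed here, share this pattern. The class takes in which changing bonds share an atom and leaves out all else in a structure; in size the members go up to 9 non-hydrogen atoms.

Start with the reactant, a single open-chain molecule built on two joined carbons, C3 and C9. C3 carries a hydrogen, an amino group and the oxygen O1, and O1 also bears a methyl group. C9 carries a methyl group and two hydroxyl groups, and O5 is the oxygen of one of these. C3 is a stereocentre as drawn; C9, with its two identical hydroxyl groups, is none. Each of the two labelled oxygens is shared by two of the changing bonds. At O1, C3-O1 breaks and C9-O1 forms; at O5, C9-O5 breaks and C3-O5 forms. At the saddle point, the reacting atoms C3, O1, C9 and O5 make up a ring of four atoms. In the product, the new bond C9-O1 gives C9 a methoxy group beside its remaining hydroxyl group and its methyl group, and the new bond C3-O5 gives C3 a hydroxyl group beside its amino group and its hydrogen. C9 is now a stereocentre as drawn.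

In this class one molecule passes through the saddle point; its barriers here are measured from the minimum at the reactant end of the path, at B3LYP-D3(BJ)/def2-SVP, on that level's own geometries and harmonic frequencies, the gas ideal at 1 atm, 298.15 K. To the electronic barrier are added the changes in zero-point energy and thermal enthalpy and the entropy term, which is minus the temperature times the change in entropy. For this step the calculation gives 77.6 kcal/mol in electronic energy and 73.2 kcal/mol in free energy: its correction is -4.4 kcal/mol. Taken alone the entropy term amounts to -1.2 kcal/mol; with one molecule, translation is kept and rotation nearly so, and what changes is vibration. 127 steps of the class are counted: their median correction is -3.5 kcal/mol, and four of five run from -4.9 kcal/mol to -2.6 kcal/mol; this step's correction lies inside that range. On a further step of the class take 3.5 kcal/mol off the electronic barrier and keep a margin of 1.4 kcal/mol: that held in at least four of five counted steps. On this step the rule predicts 74.1 kcal/mol, the calculation finds 73.2 kcal/mol, 0.9 kcal/mol away, inside the margin.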